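`C1O[C@H]1[CH2:7][C:1]#[N:2]`

To find the bonds to be made and broken, N2-C7 and C1-C7, you read the labelled reaction: `C1O[C@H]1[CH2:7][C:1]#[N:2]>>C1O[C@H]1[CH2:7][N+:2]#[C-:1]`. Sorted by what happens to the bonds, this step stands with steps that start from one molecule, from two public data sets, recomputed at one level, in which likewise a carbon-nitrogen bond forms and a carbon-carbon bond breaks. In the steps of one class the same bonds change and the same ones share an atom; the members have at most 10 non-hydrogen atoms.

What are you looking at on the left? The molecule is a nitrile with an epoxide, a three-membered ring of two carbons and one oxygen. One ring carbon is a stereocentre with one hydrogen, and it bears the methylene carbon C7. What does C7 carry? It has two hydrogens, the ring carbon and the cyano group, whose carbon C1 is attached to C7 and whose nitrogen N2 is the terminal atom, joined to C1 by a triple bond. In the reactant, N2 has C1 as its sole neighbour, and C1 has two neighbours, C7 and N2. Which atom of the cyano group is bound to C7 in the product? In this step C1-C7 breaks and N2-C7 forms. The product is the isocyanide: C7 now bears N2, N2 has two neighbours and a formal positive charge, and C1 is the terminal atom, with a formal negative charge.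

In this class one molecule passes through the saddle point; its barriers here are measured from the minimum at the reactant end of the path, at B3LYP-D3(BJ)/def2-SVP, gas phase, on that level's own geometries and harmonic frequencies. The zero-point energy is the vibrational energy left at absolute zero; the saddle point's share less the starting point's is added to the electronic barrier. The electronic barrier of this step, 63.9 kcal/mol, becomes 61.9 kcal/mol with zero-point energy: the correction amounts to -2.0 kcal/mol. Over 250 counted steps of the class: a median correction of -2.1 kcal/mol, -3.1 kcal/mol to -1.7 kcal/mol for four in five; this step's correction lies inside that range. To estimate a further step of this class, take 2.1 kcal/mol off its electronic barrier and expect to be within 1.0 kcal/mol, as for at least four in five counted steps. Checked on this step itself: 61.8 kcal/mol from the rule, 61.9 kcal/mol from the calculation, a distance of 0.1 kcal/mol, inside the margin.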